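Which bonds have to be made and broken, named by atom label, in `CC(=O)[N-:2][N+:5](C)=[CH2:6].CO[CH:7]=[CH2:3]>>CO[C@@H:7]1[N:2](C(C)=O)[N:5](C)[CH2:6][CH2:3]1`? The step drawn here, read from left to right, is a 1,3-dipolar cycloaddition of an azomethine imine to an alkene. Two bonds form, C6-C3 and N2-C7, and the drawing shows none that breaks. C6-N5 drops to a single bond, and C3-C7 drops to a single bond.

What does each molecule bring to the reacting atoms? `[CH2:6]=[N+:5](C)[N-:2]C(C)=O` is the azomethine imine: N2 carries the formal negative charge and an acetyl group, N5 carries the formal positive charge and a methyl group, and C6 is a methylene end on N5. `[CH2:3]=[CH:7]OC` is the alkene: C7 carries a methoxy group and one hydrogen, and C3 is a methylene end.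

What does the product look like? `CO[C@H:7]1[CH2:3][CH2:6][N:5](C)[N:2]1C(C)=O` is a five-membered ring that runs N2, N5, C6, C3, C7 and back to N2. C6 and C3 are its two methylene carbons. Both nitrogens are formally neutral in it, and C7 is a stereocentre, drawn as one configuration.

Every barrier here is an electronic energy at B3LYP-D3(BJ)/def2-SVP; no structure was relaxed in a solvent model: each such model acts on the gas-phase geometries as they are; every barrier is taken from the separated molecules. This step's barrier is 5.4 kcal/mol in the gas phase and 6.3 kcal/mol in a conductor-like polarizable continuum model of toluene, a shift of +0.9 kcal/mol with the change of medium. Looking at all 222 counted steps of this class, a median shift of +1.6 kcal/mol is found, and a span of +0.8 kcal/mol to +2.6 kcal/mol for eight of ten; this step is one of the counted; it lies within that span. If a further step of this class is in question, the estimate of the barrier in the conductor-like model of toluene is the value in the gas phase plus 1.6 kcal/mol, plus or minus 1.0 kcal/mol (so far does the span reach from its median); the margin is on the shift alone, not on how true the continuum model is; at 1.0 kcal/mol the margin is over half of the median's 1.6 kcal/mol: the rule says which way the barrier shifts rather than how far. For the step at hand, 5.4 kcal/mol plus 1.6 kcal/mol gives 7.0 kcal/mol, beside 6.3 kcal/mol computed in the conductor-like model of toluene; the gap, 0.7 kcal/mol, lies inside the margin; without the 1.6 kcal/mol of the rule the gap is 0.9 kcal/mol.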